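In the reaction `C/[CH:7]=[CH:2]/[CH:5]=[CH2:3].CN(C)C(=O)C[CH:8]=[O:9]>>CN(C)C(=O)C[C@H:8]1[CH2:3][CH:5]=[CH:2][C@H:7](C)[O:9]1`, the diene `[CH2:3]=[CH:5]/[CH:2]=[CH:7]/C` adds across the carbon-oxygen double bond of an aldehyde: C3-C8 forms, C7-O9 forms, and a six-membered ring closes. In the same step, C8-O9 drops to a single bond, C3-C5 and C2-C7 drop to single bonds, and C5-C2 rises to a double bond. On the diene, a methyl group sits on C7, and C3 is an unsubstituted methylene end. On the aldehyde, C8 carries a hydrogen and a methylene group. The one change stands on that methylene, on no atom that gains a bond but on a neighbour of one. The dimethylcarbamoyl member, the aldehyde `CN(C)C(=O)CC=O`, has an amide carbonyl there. The 2-fluorophenyl member, the aldehyde `O=CCc1ccccc1F`, has an aryl ring with fluorine at the ortho position.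

The forecaster reasoned that the methyl group would make the diene mildly electron-rich, so that a more electron-poor carbonyl should react faster. It reasoned that the amide carbonyl would draw electron density from the aldehyde through the sigma bonds and would make C8 more electrophilic toward C3. The forecaster thought that the polar amide could also gain a small electrostatic stabilization in the transition state. The aryl ring was expected to withdraw only weakly, and the ortho fluorine was expected to reach C8 only faintly. The forecaster concluded that the amide-bearing aldehyde would be the better dienophile and would have the lower barrier, and it guessed the size of that gap.

The setting, unless another is named: electronic energy, ωB97M-V/def2-TZVP//B3LYP-D3(BJ)/def2-SVP, the gas phase, with a barrier measured from the separated molecules. Each member's transition state is the exo one; the endo paths are not compared here. On the ordering of the two members, the blind forecast that the dimethylcarbamoyl member would have the lower barrier holds: the barrier in electronic energy above the separated molecules at ωB97M-V/def2-TZVP//B3LYP-D3(BJ)/def2-SVP in the gas phase for the dimethylcarbamoyl member, 20.2 kcal/mol, is lower than that for the 2-fluorophenyl member, 21.3 kcal/mol. The blind forecast of 1.5 kcal/mol for the gap by which the dimethylcarbamoyl member would lie below the other, both barriers taken in electronic energy above the separated molecules at ωB97M-V/def2-TZVP//B3LYP-D3(BJ)/def2-SVP in the gas phase, came out 0.4 kcal/mol too large, which counts as a hit. In the exchange of the dimethylcarbamoyl group for the 2-fluorophenyl group, the barrier in electronic energy above the separated molecules at ωB97M-V/def2-TZVP//B3LYP-D3(BJ)/def2-SVP in the gas phase of the 2-fluorophenyl member lies 1.1 kcal/mol above that of the dimethylcarbamoyl member.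

By bond order is meant the Wiberg bond order in the IAO basis, at B3LYP-D3(BJ)/def2-SVP. The varied group is attached through the methylene to C8. The bonds to ask about are C3-C8 and then C7-O9. For the amide-bearing aldehyde, at the transition state of the dimethylcarbamoyl member, C7-O9 is less advanced than C3-C8. Across the pair, the two members are about the same in the mean share of their change in bond order that the two forming bonds have made, the share of its change in bond order that C3-C8 has made, the share of its change in bond order that C7-O9 has made and the synchronicity, all at the transition state. As for the place of the saddle point on the path, the transition state is central in both members. For the ring-closed products, the reaction energy in electronic energy between the separate, relaxed molecules of the two sides at ωB97M-V/def2-TZVP//B3LYP-D3(BJ)/def2-SVP in the gas phase for the dimethylcarbamoyl member, -28.8 kcal/mol, and that for the 2-fluorophenyl member, -28.8 kcal/mol, are about the same. For the method that gave the geometries, the barrier in electronic energy above the separated molecules at B3LYP-D3(BJ)/def2-SVP in the gas phase for the dimethylcarbamoyl member, 14.1 kcal/mol, is lower than that for the 2-fluorophenyl member, 15.6 kcal/mol.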